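`CO[C:6](=[CH2:8])[O:9][CH2:1][C:2](c1ccccc1)=[CH2:5]`

What does exchanging the phenyl group on C2 for a trimethylsilyl group do to the barrier of this rearrangement, and what does the transition state of each member show?

The phenyl member is drawn as `CO[C:6](=[CH2:8])[O:9][CH2:1][C:2](c1ccccc1)=[CH2:5]>>CO[C:6]([CH2:8][CH2:5][C:2](c1ccccc1)=[CH2:1])=[O:9]`, and the trimethylsilyl member as `CO[C:6](=[CH2:8])[O:9][CH2:1][C:2]([Si](C)(C)C)=[CH2:5]>>CO[C:6]([CH2:8][CH2:5][C:2]([Si](C)(C)C)=[CH2:1])=[O:9]`. On C6 sit a methoxy group, O9 and the methylene end C8. On C2 sits the group that varies, and C2 is bonded to C1 and to C5. C8-C5 forms and O9-C1 breaks. C2 belongs to neither of these two bonds, and the varied group stands next to both C5 and C1. C2-C5 drops to a single bond and C1-C2 rises to a double bond. C6-O9 rises to a double bond and C8-C6 drops to a single bond. The reacting atoms form a ring of six atoms at the transition state, a chair in each member.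

The forecaster reasoned that the phenyl group would be conjugated with C2-C5 in the reactant. The forecaster expected some of that conjugation to be lost in the chair, and that would raise the barrier of the phenyl member. The forecaster pictured the trimethylsilyl group as a sigma donor that would support a partial positive charge on the allyl fragment. That group would have no conjugation to give up. The forecaster concluded that the trimethylsilyl member would have the lower barrier, and it guessed a size for the gap.

Unless something else is named, barriers are counted from the reactant at its lowest located minimum and given in electronic energy, in the gas phase, at ωB97M-V/def2-TZVP//B3LYP-D3(BJ)/def2-SVP. The blind forecast that the trimethylsilyl member would have the lower barrier does not hold: the barrier in electronic energy above the reactant at its lowest located minimum at ωB97M-V/def2-TZVP//B3LYP-D3(BJ)/def2-SVP in the gas phase for the phenyl member, 23.0 kcal/mol, is lower than that for the trimethylsilyl member, 24.1 kcal/mol. On the size of the difference, the blind forecast of 1.5 kcal/mol for the gap by which the trimethylsilyl member would lie below the other, both barriers taken in electronic energy above the reactant at its lowest located minimum at ωB97M-V/def2-TZVP//B3LYP-D3(BJ)/def2-SVP in the gas phase, came out 2.6 kcal/mol too large. For the change on C2, the barrier in electronic energy above the reactant at its lowest located minimum at ωB97M-V/def2-TZVP//B3LYP-D3(BJ)/def2-SVP in the gas phase of the phenyl member lies 1.1 kcal/mol below that of the trimethylsilyl member.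

Next comes the transition state of each member. The atoms beside the varied group are C5 and C1. The bonds to ask about are C8-C5, at C5, and O9-C1, at C1. By bond order is meant the Wiberg bond order in the IAO basis, at B3LYP-D3(BJ)/def2-SVP. Setting the two members side by side, the two members are about the same in the mean share of their change in bond order that the two forming and breaking bonds have made, the share of its change in bond order that C8-C5 has made, the share of its change in bond order that O9-C1 has made and the synchronicity, all at the transition state. The transition state is early in both members.

The remaining questions concern the energies. For the step as a whole, the reaction energy in electronic energy between the reactant and the product, each at its lowest located minimum at ωB97M-V/def2-TZVP//B3LYP-D3(BJ)/def2-SVP in the gas phase for the phenyl member, -37.5 kcal/mol, is lower than that for the trimethylsilyl member, -35.5 kcal/mol. For the level used on the geometries, the barrier in electronic energy above the reactant at its lowest located minimum at B3LYP-D3(BJ)/def2-SVP in the gas phase for the phenyl member, 18.8 kcal/mol, is lower than that for the trimethylsilyl member, 19.9 kcal/mol.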